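The step under discussion is `C[C:3](Cl)=[C:7]=O.CC(C)[CH:1]=[C:9]=O>>CC(C)[C@H:1]1[C:7](=O)[C@@:3](C)(Cl)[C:9]1=O`. On the left, C3 carries a methyl group and a chlorine atom and is doubly bonded to C7, which bears the oxygen of its ketene unit. In the partner, C1 carries one hydrogen and an isopropyl group and is doubly bonded to C9, which likewise bears an oxygen. Across the arrow, C3-C9 and C7-C1 are new bonds, while C3-C7 and C1-C9 each drop to a single bond. The product holds a ring of four carbon atoms with two ring carbonyl groups. As drawn, from left to right, this step is a [2+2] cycloaddition of two ketenes to a cyclobutane-1,3-dione.

How high is the barrier of this step? From which minimum is it counted, and what becomes of the number when the level or the medium is changed while the geometries stay fixed?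

Any quoted height needs a convention: the level is ωB97M-V/def2-TZVP//B3LYP-D3(BJ)/def2-SVP in the gas phase and the energies are given in electronic energy, unless something else is named; a barrier is counted from the separated molecules. For the saddle point of this step, the calculation arrives at a barrier in electronic energy above the separated molecules at ωB97M-V/def2-TZVP//B3LYP-D3(BJ)/def2-SVP in the gas phase that comes to 19.6 kcal/mol.

That zero is one of two. For the same saddle point, a second count yields a barrier in electronic energy above the complex of the two partners at ωB97M-V/def2-TZVP//B3LYP-D3(BJ)/def2-SVP in the gas phase that comes to 22.9 kcal/mol. How far apart do the two zeros lie? Counted from the complex of the two partners the barrier in electronic energy at B3LYP-D3(BJ)/def2-SVP in the gas phase is 4.9 kcal/mol higher than counted from the separated molecules. The depth of the complex is no sharp number here: in a double-zeta basis close partners borrow each other's basis functions, and that lowers both the complex and the transition state by a few kcal/mol against the separated molecules.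

The next variable is the method applied to geometries that are held fixed. What does each method make of the same saddle point? The barrier in electronic energy above the separated molecules in the gas phase, always with the saddle point and the minima on both sides as optimised at B3LYP-D3(BJ)/def2-SVP, comes to 14.9 kcal/mol at B3LYP-D3(BJ)/def2-SVP, 13.0 kcal/mol at PBE0-D3(BJ)/def2-SVP, 18.7 kcal/mol at ωB97X-D/def2-SVP and 19.6 kcal/mol at ωB97M-V/def2-TZVP.

Two of these values can also be read as shifts. Set against B3LYP-D3(BJ)/def2-SVP, PBE0-D3(BJ)/def2-SVP//B3LYP-D3(BJ)/def2-SVP lowers the barrier, counted from the separated molecules, by 1.9 kcal/mol, both in electronic energy in the gas phase. The same comparison extends to a further functional: set against B3LYP-D3(BJ)/def2-SVP, ωB97X-D/def2-SVP//B3LYP-D3(BJ)/def2-SVP raises the barrier, counted from the separated molecules, by 3.9 kcal/mol, both in electronic energy in the gas phase.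

The surrounding medium comes last, with two solvents, each treated by two continuum models. For the first solvent, going from the gas phase to a conductor-like polarizable continuum model of acetonitrile at B3LYP-D3(BJ)/def2-SVP, in electronic energy, lowers the barrier, counted from the separated molecules, by 2.7 kcal/mol. With its second model, going from the gas phase to the SMD (solvation model based on density) continuum model of acetonitrile at B3LYP-D3(BJ)/def2-SVP, in electronic energy, lowers the barrier, counted from the separated molecules, by 2.6 kcal/mol. Turning to the other solvent, going from the gas phase to a conductor-like polarizable continuum model of toluene at B3LYP-D3(BJ)/def2-SVP, in electronic energy, lowers the barrier, counted from the separated molecules, by 1.3 kcal/mol. Its second model completes the set: going from the gas phase to the SMD (solvation model based on density) continuum model of toluene at B3LYP-D3(BJ)/def2-SVP, in electronic energy, moves the barrier, counted from the separated molecules, by 0.7 kcal/mol, which counts as about the same.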